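Your molecule is a chain of aromatic rings: `O=S(=O)(Nc1ncns1)c1ccc([O:7][c:8]2cc(C(F)(F)F)[n:1][n:4]2-[c:6]2[c:2]([F:9])ccc[cH:3]2)c(F)c1`. Read it from the far end. A thiadiazole ring hangs on the nitrogen of a sulfonamide, and the sulfur of that sulfonamide sits on a benzene ring. This benzene ring carries a fluorine beside its ether link, and the ether oxygen O7 leads you on to a pyrazole, a ring with the adjacent nitrogens N1 and N4 and a trifluoromethyl group on the carbon bonded to N1. From N4 a single bond runs to C6 of the last benzene ring. OrbMol v2 (a neural network potential) yielded energies and structures.

Which part moves? Put your finger on N4-C6, with the pyrazole at one end and the last benzene ring at the other. Every bond stays in place, and start and end are drawn alike. The step is the passage of two linked aromatic rings through one plane.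

What stands around that bond? Around N4-C6, C2 bears a fluorine, C3 bears a hydrogen, C8 bears an ether oxygen and N1 is bare. Which atoms meet as the rings turn? In the flat form C8 lines up with C3, and N1 with C2. A second flat form, C8 beside C2, was left out.

The drawing gives you the neighbours, yet it leaves the shape at each point open, and the price as well. Who supplies the figures for this path? The potential was fitted to ωB97M-V in def2-TZVPD.

How far do the rings swing? In the first minimum the angle between the two ring planes is about 65°, at the transition state 0°, in the second minimum about 70°. At the transition state the torsion C8-N4-C6-C2 comes to 180°. Does the axis itself answer to the turn? N4-C6 runs from 1.42 Å in the first minimum to 1.43 Å at the saddle point and to 1.42 Å in the second minimum. The angle N1-N4-C6 runs from 121° through 120° in the transition state to 121°. How tight do the passing atoms get? Where C8 passes C3, the nearest approach is O7···H3 at 2.09 Å. Where N1 passes C2, N1···F9 closes to 2.57 Å in the transition state.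

What does the whole turn cost you? Counting starts at the first minimum, in gas-phase electronic energy. The passage costs a barrier of 6.3 kcal/mol. The barrier comes from one starting conformer. And how do the two ends compare? The end minus the start comes to 0.5 kcal/mol, and the two count as level.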